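`C=CC[N:8]=[N+:2]=[N-:4].Fc1cc(F)cc(C[C:7]#[CH:5])c1`

One spot changes in this set of azide and alkyne couplings: the group on N8 of the azide, and the groups tried there are allyl, cyanomethyl, isopropyl and methyl. The other partner stays the same in all four, `C#CCc1cc(F)cc(F)c1`, a terminal alkyne with a methylene link to a ring bearing two fluorines. The allyl member, written out with its atoms numbered, runs `C=CC[N:8]=[N+:2]=[N-:4].Fc1cc(F)cc(C[C:7]#[CH:5])c1>>C=CC[n:8]1[n:2][n:4][c:7](Cc2cc(F)cc(F)c2)[cH:5]1`. The other three run the same way with their own azides: `N#CCN=[N+]=[N-]` for cyanomethyl, `CC(C)N=[N+]=[N-]` for isopropyl and `CN=[N+]=[N-]` for methyl.

In every member two bonds form, N8-C5 and N4-C7, and the three azide nitrogens and both alkyne carbons end up in one ring of five atoms. No bond is drawn as breaking outright. C5-C7, a triple bond in the alkyne, becomes a ring bond in the product. C7 carries the methylene and its fluorinated ring, C5 carries the hydrogen, and the varied group ends up on the ring nitrogen next to C5.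

That group is bonded directly to N8, one of the atoms that takes a new bond, and it reaches N8 through a carbon in all four azides. Allyl and cyanomethyl belong together as drawn: each puts a methylene on N8, with a multiple bond starting at the next carbon along, a carbon-carbon double bond in allyl and a carbon-nitrogen triple bond in cyanomethyl. Methyl and isopropyl form the other pair, both saturated: a single carbon with three hydrogens in methyl, and a carbon holding two methyls in isopropyl.

What does a change at this spot do to the climb? How high is it for each group, and what else moves from one group to the next? Energies are given in electronic energy at ωB97M-V/def2-TZVP//B3LYP-D3(BJ)/def2-SVP in the gas phase and a barrier is counted from the separated molecules, unless something else is named.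

The two groups with a multiple bond go side by side: the barrier in electronic energy above the separated molecules at ωB97M-V/def2-TZVP//B3LYP-D3(BJ)/def2-SVP in the gas phase for the allyl member, 19.0 kcal/mol, and that for the cyanomethyl member, 19.3 kcal/mol, are about the same. The saturated pair comes next: the barrier in electronic energy above the separated molecules at ωB97M-V/def2-TZVP//B3LYP-D3(BJ)/def2-SVP in the gas phase for the isopropyl member, 20.0 kcal/mol, and that for the methyl member, 20.1 kcal/mol, are about the same. Across all four the calculation has a range of 1.1 kcal/mol between the lowest and the highest value of the barrier in electronic energy above the separated molecules at ωB97M-V/def2-TZVP//B3LYP-D3(BJ)/def2-SVP in the gas phase in the series.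

Now the other end of the reaction: how much energy comes out on the way to the ring product? In rising order of the reaction energy in electronic energy between the separate, relaxed molecules of the two sides at ωB97M-V/def2-TZVP//B3LYP-D3(BJ)/def2-SVP in the gas phase: the methyl member, -76.2 kcal/mol, and the allyl member, -76.0 kcal/mol, and the isopropyl member, -75.7 kcal/mol, about the same; the cyanomethyl member, -74.2 kcal/mol.

Then the transition state itself. How far have the two molecules come by the top of the climb? For what comes next, the bond orders are of Wiberg's kind, in the IAO basis and the charges are IAO charges, at B3LYP-D3(BJ)/def2-SVP. The transition state is early in all four members. Which of the two new bonds has come further for each group? Take the cyanomethyl and methyl azides: N8-C5 at the transition state of the cyanomethyl member, 2.21 Å, and N4-C7, 2.19 Å, are about the same, and N8-C5 at the transition state of the methyl member, 2.19 Å, and N4-C7, 2.20 Å, are about the same. For the remaining two, N8-C5 at the transition state of the allyl member, 2.17 Å, and N4-C7, 2.19 Å, are about the same, while N8-C5 at the transition state of the isopropyl member, 2.17 Å, is shorter than N4-C7, 2.21 Å. In terms of progress, at the transition state of the isopropyl member, N8-C5 and N4-C7 are about equally far along.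

One atom remains to look at. N4 is the bare end of the azide chain, with N2 between it and N8, and it is the atom that meets C7. What charge does it carry across the four groups? In rising order of the charge on N4 at the transition state: the isopropyl member, -0.19 e, and the methyl member, -0.18 e, and the allyl member, -0.17 e, about the same; the cyanomethyl member, -0.14 e.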